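`FC(F)(F)[C:5]#[CH:9].C[S:6][OH:3]`

How much can one group on C5 do to the barrier of this addition? Look at the trifluoromethyl member, drawn with its labels: `FC(F)(F)[C:5]#[CH:9].C[S:6][OH:3]>>C[S@@:6](/[CH:9]=[CH:5]/C(F)(F)F)=[O:3]`. You can read the changes straight off the drawing. Two bonds form, C5-H3 and C9-S6, and one breaks, O3-H3. The second member is the alkyne `[CH:9]#[C:5]c1cccc(C#N)c1`, with the 3-cyanophenyl group on C5 in place of the trifluoromethyl group, and its partner is again `C[S:6][OH:3]`. Where does the change sit? Directly on a reacting atom: C5 gains a bond to the former H3, while its neighbour C9 takes the sulfur. That leaves you two open questions. What happens to the barrier? And how do the bonds and charges compare at the two transition states?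

Begin with the energy, and note the convention: unless the sentence names something else, read every energy as electronic energy at ωB97M-V/def2-TZVP on geometries from B3LYP-D3(BJ)/def2-SVP in the gas phase and every barrier as measured from the separated molecules. In the calculation, from the trifluoromethyl member to the 3-cyanophenyl member the barrier in electronic energy above the separated molecules at ωB97M-V/def2-TZVP//B3LYP-D3(BJ)/def2-SVP in the gas phase goes up by 5.4 kcal/mol, from 8.7 kcal/mol to 14.1 kcal/mol.

Now turn to the saddle points, where charges are IAO charges and bond orders are Wiberg bond orders in the IAO basis, at B3LYP-D3(BJ)/def2-SVP. The transition state is early in both members. The group stands on C5. The bond to ask about now is C5-H3. How long is it in each member? C5-H3 at the transition state of the trifluoromethyl member, 1.61 Å, is longer than that bond at the transition state of the 3-cyanophenyl member, 1.51 Å. And O3-H3, the bond that breaks? O3-H3 at the transition state of the trifluoromethyl member, 1.07 Å, is shorter than that bond at the transition state of the 3-cyanophenyl member, 1.13 Å. How do these two bonds compare within each member? O3-H3 and C5-H3 are about equally far along at the transition state of the trifluoromethyl member, and O3-H3 and C5-H3 are about equally far along at the transition state of the 3-cyanophenyl member.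

What about the bond to sulfur? Take the trifluoromethyl member: at the transition state of the trifluoromethyl member, C9-S6 is further along than C5-H3, and at the transition state of the trifluoromethyl member, O3-H3 is less advanced than C9-S6. Across the pair, the two members are about the same in the C9-S6 distance, the charge on S6 and the charge on O3, all at the transition state.

Where does the step end? For the two products, the reaction energy in electronic energy between the separate, relaxed molecules of the two sides at ωB97M-V/def2-TZVP//B3LYP-D3(BJ)/def2-SVP in the gas phase for the 3-cyanophenyl member, -31.5 kcal/mol, is higher than that for the trifluoromethyl member, -37.9 kcal/mol. You can also set a second pair of barrier numbers beside the pair you began with: the barrier in electronic energy above the separated molecules at B3LYP-D3(BJ)/def2-SVP in the gas phase for the 3-cyanophenyl member, 8.7 kcal/mol, is higher than that for the trifluoromethyl member, 3.3 kcal/mol.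

Now come back to the transition states and look at the charges on the reacting atoms. Take the carbon that receives the hydrogen: the charge on C5 at the transition state of the 3-cyanophenyl member, -0.19 e, is more positive than that at the transition state of the trifluoromethyl member, -0.24 e. The hydrogen in transit comes next: the charge on H3 at the transition state of the 3-cyanophenyl member, 0.26 e, is more negative than that at the transition state of the trifluoromethyl member, 0.29 e. What about the carbon that receives the sulfur? The charge on C9 at the transition state of the trifluoromethyl member, -0.16 e, is more positive than that at the transition state of the 3-cyanophenyl member, -0.21 e. Does the barrier go with the charge on C9 in this pair?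

In this pair the lower barrier in electronic energy above the separated molecules at ωB97M-V/def2-TZVP//B3LYP-D3(BJ)/def2-SVP in the gas phase goes with the less negative charge on C9 at the transition state.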